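Bonds first, and to talk about them we put the step on the board: `[Au+:5]<-1(<-[C:4]2N(C=CN2c2c(cccc2C(C)C)C(C)C)c2c(cccc2C(C)C)C(C)C)<-[C:2](c2c(nc(Oc3ccc(cc3)Cl)nc2)[NH2:1])#[C:3]1C>>[Au:5](<-[C:4]1N(C=CN1c1c(C(C)C)cccc1C(C)C)c1c(cccc1C(C)C)C(C)C)[C:2]1c2c(nc(nc2)Oc2ccc(cc2)Cl)[NH2+:1][C:3]=1C`, a gold alkyne complex of an aminopyrimidine. As drawn, C3-N1 forms while Au5-C3 breaks. The neural network potential OrbMol v2 gave both geometries and energies. Now we read the drawing slowly, atom by atom, starting from the name of the event. What happens here is the closure of a five-membered ring by a neighbouring heteroatom on a gold-bound alkyne. In the starting complex Au5 carries a bis(diisopropylphenyl) imidazolylidene carbene. Au5 also holds the alkyne C2-C3 side-on. C2 sits on a carbon of the pyrimidine ring, C3 carries a methyl group, and the amino nitrogen N1 sits on the neighbouring ring carbon. The pyrimidine also carries a chlorophenoxy group through an oxygen. At the finish N1 is bonded to C3, the new ring shares an edge with the pyrimidine, and Au5 stays bonded to C2 and C4. The system bears one positive charge overall, and the counterion was left out.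

The drawing leaves questions for us. How far apart do C3 and N1 stand at the top? Does Au5 let go of C3 early, or does it hang on? Does the alkyne C2-C3 keep its triple bond at the top? What does the whole move cost, and does it end uphill?

We watch the metal first. Au5-C3 passes from 2.25 Å through 2.75 Å at the top to 3.10 Å. Au5-C2 comes to 2.07 Å at the top, against 2.27 Å at the outset and 2.04 Å at the finish. At the outset Au5-C4 is 2.03 Å, at the top 2.03 Å, at the finish 2.04 Å. The angle C4-Au5-C2 moves from 178° at the top to 172° at the finish. Now we turn to the atoms of the new ring. C3-N1 runs from 2.21 Å at the top to 1.53 Å at the finish. At the top C2-C3 comes to 1.27 Å; it is 1.23 Å at the outset and 1.34 Å at the finish. At the top the angle Au5-C2-C3 comes to 108°; it is 73° at the outset and 132° at the finish.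

With the shape on the board, we write down the energies. OrbMol v2 imitates ωB97M-V/def2-TZVPD, and a small network taught at this level on like steps corrected the electronic energies. Zero-point energy is left out of the electronic energies. The zero is the starting minimum, in gas-phase electronic energy. The step asks us for a barrier that comes to 26.2 kcal/mol. One initial conformer lies behind the barrier. Counted from the start, the final form is 8.3 kcal/mol higher. We add a return barrier of 17.9 kcal/mol to the board. This is one step of the cycle, from a complex taken as formed.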